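Note to self, start with the groups around the atoms that change in `O=[C:5]1[C@@H:2]2[C@@H](c3ccsc3)C[C@@H:1]([CH:7]=[CH:6]2)[O:3]1>>O=[C:5]=[O:3].c1cc([C@H]2C[CH:1]=[CH:7][CH:6]=[CH:2]2)cs1`. C5 is the carbonyl carbon of a lactone, bonded to the ring oxygen O3 and to C2. C1 carries O3, one hydrogen and a methylene neighbour. C2 carries one hydrogen and a neighbouring ring carbon that bears a thiophene ring. C6 and C7 are the two carbons of the ring double bond, with C6 on C2 and C7 on C1.

The step drawn here, read from left to right, is a retro-Diels-Alder loss of carbon dioxide from the bicyclic adduct of a 2-pyrone and an alkene.

The reactant is a bicycle with C1 and C2 as bridgeheads and three bridges between them: O3 with C5, C7 with C6, and the methylene carbon with the thiophene-bearing carbon. Two bonds break: C2-C5 and C1-O3. The lactone bridge becomes carbon dioxide: O3-C5 rises to a double bond, and C5 ends up with two double bonds, one to each oxygen. The other product is a six-membered carbon ring with two double bonds. C2-C6 rises to a double bond, C1-C7 rises to a double bond, and C6-C7 drops to a single bond. C1 and C2 are stereocentres in the reactant and alkene carbons in the diene, each still with one hydrogen.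

The two levels differ in how the energy is computed, not in the structures: the geometries are those of B3LYP-D3(BJ)/def2-SVP; electronic energies in the gas phase are used throughout; a reaction energy is the difference between the separate, relaxed molecules of the two sides. At M06-2X/def2-TZVP this step's reaction energy is -3.0 kcal/mol; at ωB97M-V/def2-TZVP it is -1.7 kcal/mol: a shift of +1.3 kcal/mol. Over 384 counted steps of this class, the median shift is +1.8 kcal/mol and eight of ten fall between +1.4 kcal/mol and +2.4 kcal/mol; among those counted, this step lies under that span. For a further step in this class, add 1.8 kcal/mol to the value at M06-2X/def2-TZVP, and the result estimates that step's reaction energy at ωB97M-V/def2-TZVP, allowing 0.6 kcal/mol, as far as that span reaches from the median; the margin is on the shift between the two levels alone, not on how accurate either level is. Applied to this step, the rule turns -3.0 kcal/mol into -1.2 kcal/mol (plus 1.8 kcal/mol); the calculation at ωB97M-V/def2-TZVP has -1.7 kcal/mol, a gap of 0.5 kcal/mol, inside the margin; a step beyond the span's end nearer the median can still lie inside the margin, which is the span's longer side.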